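`Clc1ccc([C:6]2([C:3](=[O:1])[N-:4][Cl:8])CCC2)cc1`

Let us start with what has to be made and broken: C6-N4 has to form, C6-C3 and N4-Cl8 have to break, and the step on the board reads `Clc1ccc([C:6]2([C:3](=[O:1])[N-:4][Cl:8])CCC2)cc1>>Clc1ccc([C:6]2([N:4]=[C:3]=[O:1])CCC2)cc1.[Cl-:8]`. As drawn, from left to right, this step is a Hofmann rearrangement of an N-haloamide anion to an isocyanate and a halide ion.

Let us read the drawing slowly, atom by atom. The anion carries a four-membered carbon ring, and one ring carbon also bears a chlorophenyl group. We label that ring carbon C6. C6 also holds C3, the carbonyl carbon, with O1 doubly bonded to it and N4 singly bonded. N4 bears the negative charge as drawn, and Cl8 is bonded to N4. On the right of the arrow, N4 stands between C6 and C3, C3-N4 rises to a double bond, and Cl8 is a free chloride ion. So C6 has to pass from C3 to N4, and N4 has to lose Cl8.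

We want a measure for these bonds beside their lengths. Bond orders are Wiberg bond orders in the IAO basis. Do the forming and the breaking bonds change together or one after the other? Along the path N4-Cl8 changes before C6-N4, and along the path C6-C3 changes before C6-N4. Along the path the bonds change in one stage.

Now we need heights on the board, and a convention for them. What follows is electronic energy at B3LYP-D3(BJ)/ma-def2-SVP (with p functions on hydrogen) in a conductor-like polarizable continuum model of water, with each barrier counted from the minimum at the reactant end of the path, wherever nothing else is named; the geometries were optimised in that medium too. Let us walk the path from the reactant end, with our eyes on the distances from N4 to C6 and to Cl8, and on C6-C3. 26% into the stretch of the path in which the bonds change, the electronic energy at B3LYP-D3(BJ)/ma-def2-SVP (with p functions on hydrogen) in a conductor-like polarizable continuum model of water stands at 12.5 kcal/mol above the minimum at the reactant end of the path; C6-N4 is 2.24 Å long (bond order 0.15), C6-C3 is 1.73 Å long (0.62), N4-Cl8 is 2.32 Å long (0.46).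

Where does the transition state lie? The transition state lies at 31% of the stretch of the path in which the bonds change. And how high is it? The climb comes out as a 13.0 kcal/mol barrier in electronic energy above the minimum at the reactant end of the path at B3LYP-D3(BJ)/ma-def2-SVP (with p functions on hydrogen) in a conductor-like polarizable continuum model of water. Beside it stands a 21.4 kcal/mol barrier in electronic energy above the minimum at the reactant end of the path at ωB97M-V/def2-TZVP//B3LYP-D3(BJ)/ma-def2-SVP (with p functions on hydrogen) in a conductor-like polarizable continuum model of water. How far have the bonds come at that point? Early or late is judged here by the bond orders: on average the three forming and breaking bonds have come 40% of their way at the transition state (early under 40%, late over 60%), which makes it central; the place on the way, in per cent of the stretch, is a second measure.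

Now we go on along the path and look again at C6, with its bonds to C3 and N4. 97% into the stretch of the path in which the bonds change, the electronic energy at B3LYP-D3(BJ)/ma-def2-SVP (with p functions on hydrogen) in a conductor-like polarizable continuum model of water stands at 30.9 kcal/mol below the minimum at the reactant end of the path; C6-N4 is 1.52 Å long (bond order 0.85), C6-C3 is 2.19 Å long (0.05), N4-Cl8 is 3.13 Å long (0.01). From the point at 97% of that stretch the energy has 15.0 kcal/mol yet to fall to the minimum at the product end of the path. The calculation gives a -45.9 kcal/mol reaction energy in electronic energy between the minima at the two ends of the path at B3LYP-D3(BJ)/ma-def2-SVP (with p functions on hydrogen) in a conductor-like polarizable continuum model of water. With the geometries unchanged, a better level, ωB97M-V/def2-TZVP, gives this step a reaction energy of -38.5 kcal/mol.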